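`Fc1c(F)c(F)c([C:9]([CH:4]=[CH2:7])=[N+:5]=[N-:6])c(F)c1F`

Three groups meet at C9 of `Fc1c(F)c(F)c([C:9]([CH:4]=[CH2:7])=[N+:5]=[N-:6])c(F)c1F`: a benzene ring carrying five fluorine atoms, a vinyl group attached through C4, and a diazo unit attached through N5. Both ring carbons next to the point of attachment carry fluorine. In the vinyl group, C4 bears one hydrogen and is double-bonded to C7, which bears two. The diazo unit is a chain of two nitrogens: N5 carries the formal plus charge and is bonded to C9, while N6 stands at the end with the formal minus charge and bears no other group. C9 itself bears no hydrogen.

The step as drawn is `Fc1c(F)c(F)c([C:9]([CH:4]=[CH2:7])=[N+:5]=[N-:6])c(F)c1F>>Fc1c(F)c(F)c([C:9]2=[CH:4][CH2:7][N:6]=[N:5]2)c(F)c1F`. The step drawn here, read from left to right, is a 1,5-electrocyclisation of a vinyldiazo compound to a 3H-pyrazole.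

Nothing enters and nothing leaves, so reactant and product are isomers. The one new sigma bond is C7-N6, which joins the methylene end of the vinyl group to the terminal nitrogen. It closes a five-membered ring made up of C9, C4, C7, N6 and N5. The C7-C4 and C9-N5 bonds drop to single bonds, and C4-C9 rises to a double bond. N5-N6 is drawn as a double bond on both sides of the arrow. The formal charges of the diazo unit are gone in the product. C7 is now a ring methylene, C4 keeps its one hydrogen, and C9 still carries the fluorinated benzene ring through a single bond. None of the bonds of that benzene ring stands among those that change.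

Both barriers are electronic energies in the gas phase, counted from the reactant at its lowest located minimum, on geometries from B3LYP-D3(BJ)/def2-SVP. 23.7 kcal/mol at B3LYP-D3(BJ)/def2-SVP, 24.5 kcal/mol at ωB97M-V/def2-TZVP: this step's barrier moves by +0.8 kcal/mol between the two. Among the 54 steps of its class computed alike the median move is +0.5 kcal/mol; between -0.5 kcal/mol and +1.0 kcal/mol lie eight of ten: this step lies inside that span. Between B3LYP-D3(BJ)/def2-SVP and ωB97M-V/def2-TZVP the class's median move is small, +0.5 kcal/mol: on a next step of this class computed alike it is the allowance that counts: 1.0 kcal/mol around the barrier at B3LYP-D3(BJ)/def2-SVP with the median added, as in eight of ten or more of these steps. On this step itself 23.7 kcal/mol with the median added gives 24.2 kcal/mol, 0.3 kcal/mol from the 24.5 kcal/mol at ωB97M-V/def2-TZVP: within that allowance; with nothing added the two barriers lie 0.8 kcal/mol apart; this step is itself among the 54 steps counted.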